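Question: how high is the barrier for the break-up of `O=NOCO` into `C=O` and `O=NO`, and what does its transition state look like?

The forecaster could see the drawn structures, the list of bonds that change, and the method to be used. It could see no energy, no distance and no bond order. The labelled reaction is `O=[N:7][O:2][CH2:9][OH:8]>>[O:2]=[CH2:9].O=[N:7][OH:8]`. In the reactant N7 is bonded to O2, O2 to C9, and C9 to the hydroxyl oxygen O8. In the products N7 is bonded to O8, which keeps its hydrogen. O8-N7 forms, O2-N7 breaks, C9-O8 breaks, and C9-O2 rises to a double bond. The four reacting atoms N7, O2, C9 and O8 close a ring of four atoms at the transition state.

On the barrier, the forecaster reasoned that a shift through four centres should be costly. It reasoned that the nitrogen of the nitroso group should migrate with some ease, since it could hold partial bonds to two oxygens at once. The forecaster thought that the nitrogen-oxygen bond of the nitrite would be cheap to stretch, so it expected the cost to be pulled down.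

On the geometry, the forecaster pictured a nitrogen shared about evenly between the two oxygens. It expected the breaking bond to be stretched beyond its normal length. It expected the forming bond to be slightly the longer of the two, since the hydroxyl oxygen would still be tied to carbon. The forecaster concluded that a saddle point with two such alike partial bonds and a carbonyl only partly developed should lie between the two ends of the path.

Now the calculation, geometry before energy. The reactant minimum shows an O2-N7 distance of 1.41 Å at the reactant end of the path and a C9-O8 distance of 1.38 Å. The saddle point shows 1.89 Å for O8-N7 and 2.14 Å for O2-N7 and 1.88 Å for C9-O8 at the transition state. For the two bonds at nitrogen, O8-N7 at the transition state, 1.89 Å, is shorter than O2-N7, 2.14 Å.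

How far has each bond changed there? For what comes next, charges are IAO charges and bond orders are Wiberg bond orders in the IAO basis, at B3LYP-D3(BJ)/def2-SVP. The calculation gives a bond order of 0.50 for O8-N7 at the transition state and a bond order of 0.25 for O2-N7, and for the carbonyl in the making a bond order of 1.54 for C9-O2. In terms of progress, O8-N7 stands at 47% of its change in bond order, while O2-N7 stands at 76% of its change in bond order. C9-O8 stands at 60% of its change in bond order. On average the three forming and breaking bonds stand at 61% of their change in bond order. Along the path the bonds change in one stage.

The energies need a convention: the level is ωB97M-V/def2-TZVP//B3LYP-D3(BJ)/def2-SVP in the gas phase and the energies are given in electronic energy, unless something else is named; a barrier is counted from the minimum at the reactant end of the path. The calculation gives a 45.9 kcal/mol barrier in electronic energy above the minimum at the reactant end of the path at ωB97M-V/def2-TZVP//B3LYP-D3(BJ)/def2-SVP in the gas phase. For the whole step it gives a reaction energy of 14.3 kcal/mol in electronic energy between the minima at the two ends of the path at ωB97M-V/def2-TZVP//B3LYP-D3(BJ)/def2-SVP in the gas phase.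

The verdicts come item by item. On the forming bond, the blind forecast of 1.90 Å for O8-N7 at the transition state came out 0.01 Å too long, which counts as a hit. On the breaking bond at nitrogen, the forecast of 1.85 Å for O2-N7 came out 0.29 Å too short. On the place of the saddle point along the path, the blind forecast that the transition state would be central does not hold: the saddle point is late. On the energy, the blind forecast of 37.0 kcal/mol for the barrier in electronic energy above the minimum at the reactant end of the path at ωB97M-V/def2-TZVP//B3LYP-D3(BJ)/def2-SVP in the gas phase came out 8.9 kcal/mol too low.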